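In `[CH:8]#[N+:2][S-:7].CC(C)OC(=O)[CH:1]=[CH2:9]>>CC(C)OC(=O)[C@H:1]1[S:7][N:2]=[CH:8][CH2:9]1` the bonds to make are C8-C9 and S7-C1. The step drawn here, read from left to right, is a 1,3-dipolar cycloaddition of a nitrile sulfide to an alkene. Two bonds change order as drawn: C8-N2 goes from triple to double, and C9-C1 drops to a single bond.

The nitrile sulfide `[CH:8]#[N+:2][S-:7]` is a chain of three heavy atoms. C8 carries one hydrogen and is triple-bonded to N2. N2 bears the formal plus charge. S7 is single-bonded to N2, bears the formal minus charge and has no other neighbour.

The alkene `[CH2:9]=[CH:1]C(=O)OC(C)C` is the isopropyl ester of acrylic acid, with its double bond between C1 and C9. C9 is the methylene end and carries two hydrogens. C1 carries one hydrogen and the ester group. The carbonyl carbon of that group sits directly on C1, and its single-bonded oxygen carries the isopropyl group. The ester group takes no part in the bond changes as drawn.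

The pairing as drawn is fixed by the labels: S7, the sulfur end of the chain, goes to C1, the carbon with the ester group, and C8, the carbon end, goes to the methylene end C9.

What is new in `CC(C)OC(=O)[C@@H:1]1[CH2:9][CH:8]=[N:2][S:7]1` is a five-membered ring of sulfur, nitrogen and three carbons, with the formal charges gone. C8 now bears its hydrogen, the double bond to N2 and the new bond to C9. S7 now has two single bonds, one to N2 and one to C1. C1 keeps the ester group and its hydrogen and is drawn as a stereocentre.

The geometries come from B3LYP-D3(BJ)/def2-SVP; the barriers, electronic energies in the gas phase, count from the complex of the two partners. Counted from the separated molecules this step's barrier at B3LYP-D3(BJ)/def2-SVP is 0.4 kcal/mol: the two first bind to a complex 10.4 kcal/mol below them, and it is from that complex that the climb to the saddle point starts; so the barriers here count from it. The depth of the complex is no sharp number here: in a double-zeta basis close partners borrow each other's basis functions, and that lowers both the complex and the transition state by a few kcal/mol against the separated molecules. This step's barrier is 10.8 kcal/mol at B3LYP-D3(BJ)/def2-SVP and 13.2 kcal/mol at ωB97M-V/def2-TZVP: it moves by +2.4 kcal/mol. Eight of ten of the 667 steps of its class computed alike show a move between +1.7 kcal/mol and +4.0 kcal/mol, with a median of +2.8 kcal/mol: this step lies inside that span. A next step of this class computed alike: its barrier at B3LYP-D3(BJ)/def2-SVP plus the class's median, give or take 1.2 kcal/mol, is what to expect at ωB97M-V/def2-TZVP: it held in eight of ten or more of these steps. For this step the sum is 13.6 kcal/mol and the barrier at ωB97M-V/def2-TZVP 13.2 kcal/mol: 0.4 kcal/mol apart, within the allowance; with nothing added the two barriers lie 2.4 kcal/mol apart; this step is itself among the 667 steps counted.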